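Look at what sits on the reacting atoms in this reaction: `C/[C:6](=N/N)[O:9][C:8](=O)[NH:4]N>>C/[C:6](=N/N)[NH:4]N.O=[C:8]=[O:9]`. In this step a carbon-nitrogen bond forms, a carbon-nitrogen bond breaks, a carbon-oxygen bond breaks and a carbon-oxygen single bond becomes a double bond; the steps of its class, steps that start from one molecule, taken from two public data sets and computed anew, all share this pattern of bonds between the same elements. Of a structure only the changing bonds, and which of them have an atom in common, decide on membership; 10 non-hydrogen atoms is the largest member's size.

What sits on C6, then? You see a methyl group, a double bond to a nitrogen that carries an amino group, and O9. O9 links C6 to C8, and C8 is a carbonyl carbon, with its own doubly bonded oxygen and a single bond to N4. And N4? It carries one hydrogen and an amino group, and among the reacting atoms it is bonded to C8 alone. Walk along the chain from C6 and you pass O9 and C8 to reach N4: four reacting atoms, joined end to end. Which bonds change? N4-C6 forms, C6-O9 breaks, N4-C8 breaks, and C8-O9 rises to a double bond. At the saddle point N4, C6, O9 and C8 form a ring of four atoms. What comes out? Two molecules: carbon dioxide, made of C8, O9 and the carbonyl oxygen, and a molecule in which N4, with its hydrogen and its amino group, now sits on C6 in the place of O9.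

Electronic energies in the gas phase, barriers from the minimum at the reactant end of the path; both levels on geometries from B3LYP-D3(BJ)/def2-SVP. 46.9 kcal/mol at B3LYP/def2-SVP, 46.0 kcal/mol at B3LYP-D3(BJ)/def2-SVP: this step's barrier moves by -0.9 kcal/mol between the two. Among the 128 steps of its class computed alike the median move is -0.9 kcal/mol; between -2.0 kcal/mol and -0.4 kcal/mol lie eight of ten: this step lies inside that span. Here the allowance outweighs the class's median move, -0.9 kcal/mol; for a next step of this class computed alike, add the class's median to its barrier at B3LYP/def2-SVP and allow 1.1 kcal/mol either way for the barrier at B3LYP-D3(BJ)/def2-SVP: eight of ten or more of the counted steps lay inside. With nothing added this step's barriers at B3LYP/def2-SVP and at B3LYP-D3(BJ)/def2-SVP lie 0.9 kcal/mol apart; adding the median gives 46.0 kcal/mol and leaves 0.0 kcal/mol: within the allowance. This step belongs to the 128 steps counted.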